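I start with the drawing and commit to nothing else yet. The azide `N#CC[N:3]=[N+:9]=[N-:4]` has a cyanomethyl group on N3, the central N9 next to it, and a bare terminal N4. The cyano group stands one carbon away from N3. The alkyne `O=[N+]([O-])c1ccc([C:5]#[CH:1])cc1` has a nitrophenyl ring on C5, and C1 carries only a hydrogen. The nitro group stands out on that ring, away from the triple bond. Each partner has one substituted end and one bare end.

Two ends can meet two ends in two ways, and I write both down. The first way is `N#CC[N:3]=[N+:9]=[N-:4].O=[N+]([O-])c1ccc([C:5]#[CH:1])cc1>>N#CC[n:3]1[n:9][n:4][c:5](-c2ccc([N+](=O)[O-])cc2)[cH:1]1`. Here N3-C1 and N4-C5 form, and the aryl carbon C5 ends up on the terminal nitrogen. This is the substituted carbon at terminal nitrogen path. The second way is `N#CC[N:3]=[N+:9]=[N-:4].O=[N+]([O-])c1ccc([C:5]#[CH:1])cc1>>N#CC[n:3]1[n:9][n:4][cH:1][c:5]1-c1ccc([N+](=O)[O-])cc1`. Here N3-C5 and N4-C1 form, and the aryl carbon C5 ends up on N3, next to the cyanomethyl group. This is the substituted carbon at substituted nitrogen path. Either product is a five-membered triazole ring.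

Now, what would one expect from the structures alone? The forecaster reasoned that the nitrophenyl ring would pull density out of the triple bond. It reasoned that the cyanomethyl group would pull density out of the azide as well. The forecaster thought that the two orbital interactions would then nearly cancel in their preference. The forecaster argued that C5 meeting N3 would push the aryl ring and the cyanomethyl group toward each other. It thought that C5 meeting N4 would leave the two groups apart. The forecaster expected that the substituted carbon at terminal nitrogen path would have the lower barrier, and it guessed a figure for the gap as well.

The convention for energies comes here: unless something else is named, barriers are counted from the separated molecules and given in electronic energy, in the gas phase, at ωB97M-V/def2-TZVP//B3LYP-D3(BJ)/def2-SVP. The blind forecast that the substituted carbon at terminal nitrogen path would have the lower barrier does not hold: the barrier in electronic energy above the separated molecules at ωB97M-V/def2-TZVP//B3LYP-D3(BJ)/def2-SVP in the gas phase on the substituted carbon at terminal nitrogen path, 19.4 kcal/mol, is higher than that on the substituted carbon at substituted nitrogen path, 17.6 kcal/mol. The size of the gap is next: the blind forecast of 1.2 kcal/mol for the gap by which the substituted carbon at terminal nitrogen path would lie below the other, both barriers taken in electronic energy above the separated molecules at ωB97M-V/def2-TZVP//B3LYP-D3(BJ)/def2-SVP in the gas phase, came out 3.0 kcal/mol too large. In the calculation, the barrier in electronic energy above the separated molecules at ωB97M-V/def2-TZVP//B3LYP-D3(BJ)/def2-SVP in the gas phase of the substituted carbon at terminal nitrogen path lies 1.8 kcal/mol above that of the substituted carbon at substituted nitrogen path. The substituted carbon at substituted nitrogen path is favoured over the substituted carbon at terminal nitrogen path, of the paths computed.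

Now I want to see the two transition states. One more convention comes before I speak of progress: the charges are IAO charges and the bond orders are of Wiberg's kind, in the IAO basis, at B3LYP-D3(BJ)/def2-SVP. The transition state is early in both paths.

I take the substituted carbon at terminal nitrogen path and look at its two forming bonds. N4-C5 at the transition state of the substituted carbon at terminal nitrogen path, 2.27 Å, is longer than N3-C1, 2.13 Å. As for progress, at the transition state of the substituted carbon at terminal nitrogen path, N3-C1 and N4-C5 are about equally far along.

Now the other path, with the same two questions in mind. N4-C1 at the transition state of the substituted carbon at substituted nitrogen path, 2.10 Å, is shorter than N3-C5, 2.25 Å.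

The alkyne carbons are my next stop. On the substituted carbon at terminal nitrogen path I find a charge of -0.17 e on C1 at the transition state of the substituted carbon at terminal nitrogen path and a charge of -0.05 e on C5. The substituted carbon at substituted nitrogen path has a charge of -0.19 e on C1 at the transition state of the substituted carbon at substituted nitrogen path and a charge of -0.01 e on C5. And the nitrogen ends? The two paths are about the same in the charge on N3 and the charge on N4, all at the transition state.

I move on to the two products, the triazoles drawn above. The reaction energy in electronic energy between the separate, relaxed molecules of the two sides at ωB97M-V/def2-TZVP//B3LYP-D3(BJ)/def2-SVP in the gas phase on the substituted carbon at substituted nitrogen path, -72.2 kcal/mol, is higher than that on the substituted carbon at terminal nitrogen path, -74.4 kcal/mol.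

One check remains, and I go back to the two barriers. The barrier in electronic energy above the separated molecules at B3LYP-D3(BJ)/def2-SVP in the gas phase on the substituted carbon at substituted nitrogen path, 11.7 kcal/mol, is lower than that on the substituted carbon at terminal nitrogen path, 13.9 kcal/mol.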